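The forecaster thought first of a formyl group changing seats. It reasoned that the formyl carbon would have to bridge two carbons that are held apart by a third one. The forecaster pictured a four-membered arrangement at the top of the step, and it judged that a formyl group should find few means of steadying itself in such a bridged spot.

What the drawn structures show is this. The reactant is `C[C:4](=[C:1]=O)[C:2](C)(O)[CH:5]=O`, a ketene whose carbonyl carbon is C1. C4 carries a methyl group and is bonded to C2, and C2 holds a methyl group, a hydroxyl group and the formyl carbon C5. The product is `C/[C:4]([C:1](=O)[CH:5]=O)=[C:2](/C)O`. Between the two pictures, C1-C5 forms and C2-C5 breaks. C2-C4 rises to a double bond, while C1-C4 drops to a single bond. The four reacting atoms C1, C4, C2 and C5 make up the ring.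

On the height of the barrier, the forecaster argued from two sides. It expected the ketene carbon to take up the incoming group readily, and it expected the hydroxyl oxygen to feed electron density into the new double bond as the old bond stretched. The forecaster held that the methyl groups should also help to steady the carbon skeleton. Against that help it weighed the cramped bridge, and it guessed a barrier to suit both.

On the geometry, the forecaster reasoned that a bridging carbon would keep both partial bonds stretched at once. It expected the breaking bond to be the shorter of the two, and it expected the forming bond to be still long. The forecaster judged that the reshuffling of the ketene unit should have come a good distance when both bonds stand near the middle of their change, so it guessed a central transition state.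

Now the calculation, geometry first. The saddle point has C1-C5 at 1.74 Å and C2-C5 at 1.80 Å at the transition state. The guess that the breaking bond would be the shorter of the two does not hold. To read how much bonding sits in those contacts, one convention is needed: the bond orders are of Wiberg's kind, in the IAO basis and the charges are IAO charges, at B3LYP-D3(BJ)/def2-SVP on the data set's geometries. The calculation gives a C1-C5 bond order of 0.57 at the transition state and a C2-C5 bond order of 0.55. On how far each has come: C1-C5 stands at 62% of its change in bond order, and C2-C5 stands at 42% of its change in bond order. For the pair as a whole, on average the two forming and breaking bonds stand at 52% of their change in bond order. The two bonds of the carbon backbone show a C2-C4 bond order of 1.09 and a C1-C4 bond order of 1.11.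

Next the energies, and for these too a convention: barriers are counted from the reactant as the data set optimised it on its own; unless something else is named they are given in electronic energy, in the gas phase, at B3LYP-D3/TZVP. The energies are the RGD1 data set's own, at B3LYP-D3/TZVP; the set assigned the saddle point to this reaction with a trained classifier and reports no path followed from it at a DFT level; bond orders and charges are ours, at B3LYP-D3(BJ)/def2-SVP on the data set's geometries. For the forward step the calculation gives a barrier of 56.5 kcal/mol in electronic energy at B3LYP-D3/TZVP in the gas phase (above the reactant as the data set optimised it on its own). Between the two sides it gives a reaction energy of -4.2 kcal/mol in electronic energy at B3LYP-D3/TZVP in the gas phase (between the molecules of the two sides, each as the data set optimised it on its own). For the way back it gives a 60.7 kcal/mol reverse barrier in electronic energy at B3LYP-D3/TZVP in the gas phase (above the product as the data set optimised it on its own).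

That leaves the four guesses, one at a time. On the height of the step: the blind forecast of 31.0 kcal/mol for the barrier in electronic energy at B3LYP-D3/TZVP in the gas phase (above the reactant as the data set optimised it on its own) came out 25.5 kcal/mol too low. On where the saddle point stands between the two sides: the blind forecast that the transition state would be central holds: the saddle point is central. On the new bond to the ketene carbon: the blind forecast of 2.10 Å for C1-C5 at the transition state came out 0.36 Å too long. On the old bond to the carbinol carbon: the forecast of 1.95 Å for C2-C5 came out 0.15 Å too long, which counts as a hit.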